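`C[C:6]1=[C:8](C2CCCC2)[CH2:5][C:4](=[O:7])[CH2:1]1>>C[C:6]([C:8](C1CCCC1)=[CH2:5])=[CH2:1].[C-:4]#[O+:7]`

`CC(C)[C:8]1=[C:6](C)[CH2:1][C:4](=[O:7])[CH2:5]1>>CC(C)[C:8]([C:6](C)=[CH2:1])=[CH2:5].[C-:4]#[O+:7]`

Taken from left to right as drawn, each of the two reactions is a cheletropic loss of carbon monoxide from a cyclic ketone to a diene.

One group is changed between the two: the cyclopentyl member has a cyclopentyl group where the isopropyl member has an isopropyl group. On the left-hand side of each reaction stands one molecule, a five-membered cyclic ketone. Its ring runs C4, C5, C8, C6, C1 and back to C4, with O7 double-bonded to C4 and a double bond between C6 and C8. On the right-hand side of each stand two molecules: an open-chain diene and carbon monoxide, the latter made up of C4 and O7.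

The bond changes are the same in both members. C5-C4 breaks and C1-C4 breaks. C5-C8 rises to a double bond, and C6-C1 rises to a double bond. C8-C6 drops to a single bond. C4-O7 is drawn double on the left-hand side and triple on the right-hand side.

The changed group sits directly on C8 on both sides, and C8 is an atom whose bonds change. In the ketone, C8 is a ring atom; in the diene, it is an inner carbon, bonded to C5 and C6.

One definition serves both members: right-hand side less left-hand side, taken between the separate, relaxed molecules of the two sides; the level B3LYP-D3(BJ)/def2-SVP and the gas phase are common to the four reaction energies; reactants and products keep the structures optimised at B3LYP-D3(BJ)/def2-SVP, where their harmonic frequencies are computed as well; lower means more negative or less positive, and a lower member is named only where the two differ by more than 1.0 kcal/mol; free energy is meant at 298.15 K, with each molecule as an ideal gas at 1 atm; where one molecule becomes two, vibration is traded for the free motion of a further molecule, and the entropy so gained puts the reaction energy in free energy below the electronic one.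

The reaction energies in electronic energy are 32.9 kcal/mol (the cyclopentyl member) and 34.0 kcal/mol (the isopropyl member), so that the cyclopentyl member lies 1.1 kcal/mol lower.

The cyclopentyl member's reaction energy in free energy amounts to 19.6 kcal/mol, the isopropyl member's to 20.5 kcal/mol, 0.9 kcal/mol from each other: no lower member is named.

On paper, the isopropyl member's reaction forwards and the cyclopentyl member's backwards add up to an exchange, whose energy is the isopropyl member's reaction energy less the cyclopentyl member's.

On going from electronic energy to free energy the reaction energy of the cyclopentyl member shifts by -13.3 kcal/mol, the one of the isopropyl member by -13.5 kcal/mol; that takes the difference from +1.1 kcal/mol to +0.9 kcal/mol: a change of 0.2 kcal/mol.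

In this class, where 320 pairs of 264 reactions are counted, signs aside, the median is 14.8 kcal/mol for a reaction energy's shift and 0.3 kcal/mol for a difference's change, and 0.7 kcal/mol bounds the change in eight pairs out of ten; ranking is possible in electronic energy for 192 pairs: in free energy the ranking comes out the same in 163, opposite in none, too close to call in 29; the pairs counted for the class include this pair.

If a pair is a new one of this class, the difference in electronic energy is kept as the estimate in free energy, with 0.7 kcal/mol either way covering eight cases out of ten; of the 192 ranked pairs the ranking survives in 163; a difference changes by 0.3 kcal/mol in the median, a reaction energy on its own shifts by 14.8 kcal/mol: at least twice as much; whether the harmonic treatment is right in itself, these counts do not say.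

Held against that rule, this pair's difference changes by 0.2 kcal/mol, within the rule's 0.7 kcal/mol; the cyclopentyl member lies lower in electronic energy, while in free energy no lower member can be named.

How often such an estimate holds was counted on some computed cases of the class; for further cases it may hold less often.

On the same geometries the more reliable ωB97M-V/def2-TZVP gives electronic reaction energies of +27.4 kcal/mol for the cyclopentyl member and +27.8 kcal/mol for the isopropyl member.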